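Start with what hangs on the atoms that react. In the diene `Cl/[CH:2]=[CH:6]/[CH:5]=[CH2:8]` the chain runs C2, C6, C5, C8. C2 carries a chlorine and one hydrogen, C6 and C5 carry one hydrogen each, and C8 is a methylene end with no group on it. The chlorine is the one substituent on the chain. The aldehyde `CC(C)[CH:7]=[O:3]` brings its carbonyl: C7 carries one hydrogen and an isopropyl group, and O3 carries nothing further.

So each partner has one end with a group and one end without. The two carbons with groups are joined: C2-C7 forms. The two plain ends are joined as well: C8-O3 forms. Inside the diene the double bonds shift. C2-C6 drops to a single bond, C5-C8 drops to a single bond, and C6-C5 rises to a double bond. C7-O3 drops to a single bond, leaving the aldehyde carbon with an oxygen held by one bond. Nothing leaves, and every atom of both molecules is carried into the product. At the transition state, the reacting atoms form a ring of six atoms, and the approach taken is exo.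

The product is `CC(C)[C@@H:7]1[C@@H:2](Cl)[CH:6]=[CH:5][CH2:8][O:3]1`, a six-membered ring of five carbons and one oxygen. Going round it, the order is O3, C7, C2, C6, C5, C8, and back to O3. The ring double bond lies between C6 and C5. The isopropyl group stays on C7, now a ring carbon next to the oxygen. The chlorine stays on C2, now a saturated ring carbon next to the double bond. The two groups therefore end up on neighbouring ring carbons, and C7 and C2 are both stereocentres as drawn. C8 is a ring methylene between O3 and C5.

For this reaction's class there is a card, counted over 36 reactions that we computed ourselves; as drawn, each is a hetero-Diels-Alder reaction of a diene with a heterodienophile, and each has a path that joins its two ends; all of them are computed here along the path that takes the exo approach, and pair butadiene or a 1-substituted open-chain diene with an aliphatic aldehyde. At ωB97M-V/def2-TZVP//B3LYP-D3(BJ)/def2-SVP in the gas phase, all energies are electronic; a barrier counts from the separated molecules. The card's median barrier is 27.4 kcal/mol, and eight of ten of its barriers lie between 21.1 kcal/mol and 30.8 kcal/mol. The card's test on itself: each member is left out in turn and given the median of the others; the mean absolute error is 2.8 kcal/mol, and 50% of the estimates lie within two kcal/mol. The card's estimate for this reaction, made without it, comes to 27.4 kcal/mol. Computed for this reaction itself, the barrier is 27.8 kcal/mol. Against the card's middle eight tenths this barrier lies inside the span. The estimate is 0.4 kcal/mol too low; this miss is smaller than the card's mean error, 2.8 kcal/mol. At the saddle point, for C2-C7 eight of ten of the card's reactions have 2.00 Å to 2.19 Å, the card estimates 2.08 Å, and the calculation gives 2.10 Å; for C8-O3 eight of ten of the card's reactions have 1.87 Å to 2.05 Å, the card estimates 1.99 Å, and the calculation gives 1.97 Å. By how far its bonds have changed, this is a central transition state.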